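The drawn step, `CC[N:8]=[N+:2]=[N-:5].N#CC[C:3]1=[CH:7]CCCC1>>CC[N:8]1[N:2]=[N:5][C@@H:7]2CCCC[C@:3]12CC#N`, puts an ethyl group on N8, with N2 in the middle of the azide chain and N5 at its other end, carrying no substituent. On the alkene side, C3 bears a cyanomethyl group and C7 bears one hydrogen, and the two are joined by the double bond of a six-membered ring.

As drawn, from left to right, this step is a 1,3-dipolar cycloaddition of an azide to an alkene.

Which bonds must change? N8-C3 forms, and N5-C7 forms. C3-C7 drops to a single bond, and N8-N2 drops to a single bond. In the product, the nitrogen with the ethyl group stands on the carbon with the cyanomethyl group, and N5 stands on the carbon with the hydrogen.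

Where does the geometry come from? The saddle point and the minima on both sides were optimised at B3LYP-D3(BJ)/def2-SVP in the gas phase, and at that saddle point the reacting atoms form a ring of five atoms. Every other level in this text is a single point on those geometries.

How high is the saddle point at the level of its own geometry? What follows is electronic energy at B3LYP-D3(BJ)/def2-SVP in the gas phase, with each barrier counted from the separated molecules, wherever nothing else is named. The calculation gives a 13.6 kcal/mol barrier above the separated molecules, in electronic energy at B3LYP-D3(BJ)/def2-SVP in the gas phase.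

And the step as a whole? Its counterpart for the two sides is a -27.3 kcal/mol reaction energy between the separate, relaxed molecules of the two sides, in electronic energy at B3LYP-D3(BJ)/def2-SVP in the gas phase.

What does B3LYP/6-31G(d) give for the same two questions? The step comes out with a 23.3 kcal/mol barrier above the separated molecules, in electronic energy at B3LYP/6-31G(d)//B3LYP-D3(BJ)/def2-SVP in the gas phase, and with a -18.2 kcal/mol reaction energy between the separate, relaxed molecules of the two sides, in electronic energy at B3LYP/6-31G(d)//B3LYP-D3(BJ)/def2-SVP in the gas phase. With B3LYP-D3(BJ)/def2-SVP as the reference, B3LYP/6-31G(d)//B3LYP-D3(BJ)/def2-SVP gives a barrier, counted from the separated molecules, that is 9.7 kcal/mol higher, in electronic energy in the gas phase.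

What of B3LYP-D3(BJ)/def2-TZVP? Here the single point arrives at a 19.0 kcal/mol barrier above the separated molecules, in electronic energy at B3LYP-D3(BJ)/def2-TZVP//B3LYP-D3(BJ)/def2-SVP in the gas phase, paired with a -19.8 kcal/mol reaction energy between the separate, relaxed molecules of the two sides, in electronic energy at B3LYP-D3(BJ)/def2-TZVP//B3LYP-D3(BJ)/def2-SVP in the gas phase. With B3LYP-D3(BJ)/def2-SVP as the reference, B3LYP-D3(BJ)/def2-TZVP//B3LYP-D3(BJ)/def2-SVP gives a barrier, counted from the separated molecules, that is 5.4 kcal/mol higher, in electronic energy in the gas phase.

Which numbers belong to PBE0-D3(BJ)/def2-SVP? The saddle point carries a 13.6 kcal/mol barrier above the separated molecules, in electronic energy at PBE0-D3(BJ)/def2-SVP//B3LYP-D3(BJ)/def2-SVP in the gas phase, and the whole step carries a -34.7 kcal/mol reaction energy between the separate, relaxed molecules of the two sides, in electronic energy at PBE0-D3(BJ)/def2-SVP//B3LYP-D3(BJ)/def2-SVP in the gas phase. From B3LYP-D3(BJ)/def2-SVP to PBE0-D3(BJ)/def2-SVP//B3LYP-D3(BJ)/def2-SVP the barrier, counted from the separated molecules, moves by 0.0 kcal/mol: the two values count as about the same; both barriers are in electronic energy in the gas phase.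

How does the step stand at M06-2X/def2-TZVP? This single point yields a 23.7 kcal/mol barrier above the separated molecules, in electronic energy at M06-2X/def2-TZVP//B3LYP-D3(BJ)/def2-SVP in the gas phase, alongside a -26.9 kcal/mol reaction energy between the separate, relaxed molecules of the two sides, in electronic energy at M06-2X/def2-TZVP//B3LYP-D3(BJ)/def2-SVP in the gas phase. With B3LYP-D3(BJ)/def2-SVP as the reference, M06-2X/def2-TZVP//B3LYP-D3(BJ)/def2-SVP gives a barrier, counted from the separated molecules, that is 10.1 kcal/mol higher, in electronic energy in the gas phase.

What remains is ωB97M-V/def2-TZVP. For the saddle point this single point returns a 20.4 kcal/mol barrier above the separated molecules, in electronic energy at ωB97M-V/def2-TZVP//B3LYP-D3(BJ)/def2-SVP in the gas phase, and for the two sides a -31.0 kcal/mol reaction energy between the separate, relaxed molecules of the two sides, in electronic energy at ωB97M-V/def2-TZVP//B3LYP-D3(BJ)/def2-SVP in the gas phase. With B3LYP-D3(BJ)/def2-SVP as the reference, ωB97M-V/def2-TZVP//B3LYP-D3(BJ)/def2-SVP gives a barrier, counted from the separated molecules, that is 6.8 kcal/mol higher, in electronic energy in the gas phase.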